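`CC[C:9]#[C:4][CH2:3][O:6][S:1]c1ccccc1`

Let us begin with what the board shows. An ethyl group sits on C9, one end of the triple bond C9-C4. The other alkyne carbon, C4, carries the methylene group C3, and C3 carries O6. O6 is bonded to S1, and S1 carries a phenyl ring. Here is the reaction as drawn: `CC[C:9]#[C:4][CH2:3][O:6][S:1]c1ccccc1>>CC[C:9](=[C:4]=[CH2:3])[S@:1](c1ccccc1)=[O:6]`.

The step drawn here, read from left to right, is a [2,3]-sigmatropic rearrangement of a propargylic sulfenate to an allenyl sulfoxide.

Two bonds concern us most: C9-S1 forms and C3-O6 breaks. The drawing also shows that C4-C3 rises to a double bond, that O6-S1 rises to a double bond and that C9-C4 drops from a triple to a double bond. The reacting atoms S1, O6, C3, C4 and C9 form a ring of five atoms at the transition state.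

Now we ask what one would expect from these structures alone. The forecaster reasoned that the cyclic arrangement was compact and that the electron flow around it was continuous. It concluded that the two bonds would change together along the path. It also expected a single saddle between reactant and product with no intermediate. The forecaster judged that the step would be clearly downhill because a strong sulfur-oxygen double bond would replace a weak single bond. It reasoned that such a step should have an early transition state. The forecaster thought the barrier would be easy to cross and guessed a figure for it.

With all that on the board, we turn to the calculation. The setting, unless another is named: electronic energy, B3LYP-D3(BJ)/def2-SVP, the gas phase, with a barrier measured from the minimum at the reactant end of the path. The bond orders are of Wiberg's kind, in the IAO basis.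

We follow the two bonds by their labels, C9-S1 and C3-O6, starting from the reactant end. Once 2% of the stretch of the path in which the bonds change lies behind, the electronic energy at B3LYP-D3(BJ)/def2-SVP in the gas phase has come to 10.0 kcal/mol above the minimum at the reactant end of the path; C9-S1 measures 2.84 Å (bond order 0.04), C3-O6 measures 1.48 Å (0.87).

Where does the transition state lie? The transition state comes at 44% of the stretch of the path in which the bonds change. At this saddle point we look again at C9-S1 and C3-O6, and once 44% of the stretch of the path in which the bonds change lies behind, the electronic energy at B3LYP-D3(BJ)/def2-SVP in the gas phase has come to 22.8 kcal/mol above the minimum at the reactant end of the path; C9-S1 measures 2.38 Å (bond order 0.34), C3-O6 measures 2.07 Å (0.35). As for the position of that saddle point, the blind forecast that the transition state would be early does not hold: judged by how far the bond changes have come at the transition state, 53% on average (under 40% early, over 60% late), the transition state is central; the per cent of the stretch says where it lies on the way, which is another measure.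

We take its height next. The climb comes out as a barrier that comes to 24.5 kcal/mol above the minimum at the reactant end of the path, in electronic energy at ωB97M-V/def2-TZVP//B3LYP-D3(BJ)/def2-SVP in the gas phase. The path's own figure is a barrier that comes to 22.8 kcal/mol above the minimum at the reactant end of the path, in electronic energy at B3LYP-D3(BJ)/def2-SVP in the gas phase. The blind forecast of 18.0 kcal/mol for the barrier in electronic energy above the minimum at the reactant end of the path at B3LYP-D3(BJ)/def2-SVP in the gas phase turned out 4.8 kcal/mol too low.

Do C3-O6 and C9-S1 change together or one after the other? The blind forecast that the two bonds would change together along the path has the numbers leaning against it: they put the breaking of C3-O6 ahead of the forming of C9-S1, though not by enough on every measure for a firm call. For the shape of the whole path, the forecast that the path would run in one stage holds: the path runs in one stage.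

The path goes on beyond the point at 44% of the stretch of the path in which the bonds change: the energy there is still 12.5 kcal/mol above the minimum at the product end of the path. The calculation gives a 10.3 kcal/mol reaction energy between the minima at the two ends of the path, in electronic energy at B3LYP-D3(BJ)/def2-SVP in the gas phase. A basis as small as def2-SVP describes oxidised sulfur poorly. This step's reaction energy is better taken from ωB97M-V/def2-TZVP, which on the same geometries gives +1.7 kcal/mol. By experiment this kind of rearrangement runs downhill, even where a calculation makes it uphill: in solution, propargylic sulfenates as a rule turn wholly into the allenyl sulfoxides.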